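What does "the barrier" of this step mean, when several numbers can be quoted for it?

Start with the drawing: `Fc1cccc([C:6]#[N+:8][O-:9])c1.C[C:7]#[C:1]C(F)(F)F>>C[c:7]1[o:9][n:8][c:6](-c2cccc(F)c2)[c:1]1C(F)(F)F`. In the first molecule, C6 carries the fluorinated benzene ring and is joined to N8, and N8 stands between C6 and O9 with a formal positive charge, while O9 has a formal negative one. In the second molecule, C7 bears the methyl group and C1 bears the trifluoromethyl group. Two bonds form, C6-C1 and O9-C7. The ring of the product has five atoms: C6, N8, O9, C7 and C1.

As drawn, from left to right, this step is a 1,3-dipolar cycloaddition of a nitrile oxide to an alkyne.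

Before any calculation, the structures already invited some reasoning. The forecaster reasoned that bending the two linear partners toward each other would cost energy. It expected the substituents on both alkyne carbons, the trifluoromethyl group among them, to add to that cost. The forecaster reasoned that two new sigma bonds would replace two pi bonds. It thought the stabilisation of the new ring should carry the step downhill.

Now for the numbers, and one convention comes first: unless something else is named, an energy here is an electronic energy at ωB97M-V/def2-TZVP on geometries from B3LYP-D3(BJ)/def2-SVP in the gas phase and a barrier is counted from the separated molecules. The step costs a barrier of 12.4 kcal/mol at ωB97M-V/def2-TZVP//B3LYP-D3(BJ)/def2-SVP in the gas phase, in electronic energy, above the separated molecules. The blind forecast of 13.5 kcal/mol for the barrier in electronic energy above the separated molecules at ωB97M-V/def2-TZVP//B3LYP-D3(BJ)/def2-SVP in the gas phase proved 1.1 kcal/mol too high, which counts as a hit.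

That answer depends on the zero. The two partners also form a complex, a minimum at the reactant end of the path. Counted from there, the step shows a barrier of 18.0 kcal/mol at ωB97M-V/def2-TZVP//B3LYP-D3(BJ)/def2-SVP in the gas phase, in electronic energy, above the complex of the two partners. The two zeros can also be compared with the method that produced the geometries. Counted from the complex of the two partners the barrier in electronic energy at B3LYP-D3(BJ)/def2-SVP in the gas phase is 8.0 kcal/mol higher than counted from the separated molecules. Keep basis-set superposition in mind: with a double-zeta basis, partners that sit close use each other's basis functions, so the complex and the saddle point both come out a few kcal/mol too low relative to the separated molecules.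

Next, keep the geometries and change the method. On the geometries optimised at B3LYP-D3(BJ)/def2-SVP, the saddle point's and those of the minima on both sides, the barrier in electronic energy above the separated molecules in the gas phase comes to 8.2 kcal/mol at B3LYP-D3(BJ)/def2-SVP, 12.0 kcal/mol at B3LYP-D3(BJ)/def2-TZVP, 11.4 kcal/mol at M06-2X/6-31G(d), 13.5 kcal/mol at ωB97X-D/6-311+G(d,p) and 12.4 kcal/mol at ωB97M-V/def2-TZVP. Three shifts against the geometry's own method can be stated apart. Going from B3LYP-D3(BJ)/def2-SVP to B3LYP-D3(BJ)/def2-TZVP//B3LYP-D3(BJ)/def2-SVP, in electronic energy in the gas phase, raises the barrier, counted from the separated molecules, by 3.8 kcal/mol. In the same way, going from B3LYP-D3(BJ)/def2-SVP to M06-2X/6-31G(d)//B3LYP-D3(BJ)/def2-SVP, in electronic energy in the gas phase, raises the barrier, counted from the separated molecules, by 3.2 kcal/mol. Likewise, going from B3LYP-D3(BJ)/def2-SVP to ωB97X-D/6-311+G(d,p)//B3LYP-D3(BJ)/def2-SVP, in electronic energy in the gas phase, raises the barrier, counted from the separated molecules, by 5.3 kcal/mol.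

Where does the step lead? The path ends with a reaction energy of -82.2 kcal/mol at ωB97M-V/def2-TZVP//B3LYP-D3(BJ)/def2-SVP in the gas phase, in electronic energy, between the minima at the two ends of the path. The calculation finds a reaction energy of -87.8 kcal/mol at ωB97M-V/def2-TZVP//B3LYP-D3(BJ)/def2-SVP in the gas phase, in electronic energy, between the separate, relaxed molecules of the two sides. The optimised structures give a reaction energy of -75.9 kcal/mol at B3LYP-D3(BJ)/def2-SVP in the gas phase, in electronic energy, between the minima at the two ends of the path. The blind forecast of -62.0 kcal/mol for the reaction energy in electronic energy between the separate, relaxed molecules of the two sides at ωB97M-V/def2-TZVP//B3LYP-D3(BJ)/def2-SVP in the gas phase proved 25.8 kcal/mol too high.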